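Let us put `O=C1O[CH2:7][CH2:8][O:2]1` on the board and read it as drawn. It is a five-membered ring: a carbonyl carbon flanked by two ring oxygens, and two methylene carbons, C7 and C8, joined to each other. C8 is bonded to O2 and carries H8; C7 hangs on the other ring oxygen. Each of the two reacting carbons thus has an oxygen as its neighbour, and each oxygen in turn sits on the carbonyl carbon.

Now the product, `O=C(O[CH3:7])[O+:2]=[CH-:8]`. The ring is gone. C8-C7 breaks, C8-H8 breaks, and C7-H8 forms, so H8 passes from one carbon to its neighbour while the bond between these carbons is given up. C7 ends as a methyl group on its oxygen. C8 keeps one hydrogen and its link to O2, drawn with a negative formal charge on C8 and a positive one on O2; O2-C8 rises to a double bond in the drawing. The whole step is `O=C1O[CH2:7][CH2:8][O:2]1>>O=C(O[CH3:7])[O+:2]=[CH-:8]`.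

At the saddle point, C7, C8 and H8 make up a three-membered ring of reacting atoms, and O2 stands outside that ring.

We have one set of optimised structures, the saddle point and the minima on both sides of it, and on these the other levels are single points. What do we want to know? How high is the barrier for this hydrogen shift with ring opening? What does each level make of it? And what is the share of the dispersion term?

Before any energy goes on the board, our convention: the level is B3LYP-D3(BJ)/def2-SVP in the gas phase and the energies are given in electronic energy, unless something else is named; a barrier is counted from the minimum at the reactant end of the path.

For the climb out of the carbonate, the barrier in electronic energy above the minimum at the reactant end of the path in the gas phase, always with the saddle point and the minima on both sides as optimised at B3LYP-D3(BJ)/def2-SVP, comes to 94.7 kcal/mol at B3LYP-D3(BJ)/def2-SVP, 95.0 kcal/mol at B3LYP/def2-SVP and 97.5 kcal/mol at ωB97M-V/def2-TZVP.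

The reaction energies come next, each on its own line. Our calculation at the geometry's own level yields a reaction energy of 78.6 kcal/mol in electronic energy between the minima at the two ends of the path at B3LYP-D3(BJ)/def2-SVP in the gas phase. Beside it we write a reaction energy of 78.2 kcal/mol in electronic energy between the minima at the two ends of the path at B3LYP/def2-SVP//B3LYP-D3(BJ)/def2-SVP in the gas phase. The third line is a reaction energy of 79.4 kcal/mol in electronic energy between the minima at the two ends of the path at ωB97M-V/def2-TZVP//B3LYP-D3(BJ)/def2-SVP in the gas phase.

Now the shifts in the barrier. As for the dispersion term, at B3LYP-D3(BJ)/def2-SVP, in electronic energy, the D3(BJ) dispersion term moves the barrier, counted from the minimum at the reactant end of the path, by 0.3 kcal/mol, which counts as about the same. For the remaining level, in electronic energy in the gas phase, the change from B3LYP-D3(BJ)/def2-SVP to ωB97M-V/def2-TZVP//B3LYP-D3(BJ)/def2-SVP raises the barrier, counted from the minimum at the reactant end of the path, by 2.8 kcal/mol.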